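Which bonds have to be made and broken in `Fc1ccc([C:1]2(c3ccc(F)cc3)[N:4]=[N:5][CH2:8][S:3]2)cc1>>Fc1ccc([C-:1](c2ccc(F)cc2)[S+:3]=[CH2:8])cc1.[N:4]#[N:5]`, and what does this step say for a further step of its class?

The step drawn here, read from left to right, is a loss of dinitrogen from a 2,5-dihydro-1,3,4-thiadiazole to a reactive thiocarbonyl ylide, which goes on to a thiirane in the Barton-Kellogg olefination.

C8-N5 and N4-C1 break, and no bond forms between atoms that are unconnected in the reactant. C8-S3 rises to a double bond. N5-N4 is drawn double on the left and triple on the right.

The reactant is a neutral five-membered ring of one sulfur, two nitrogen and two carbon atoms. Within this ring, C1 is bonded to S3 and N4, N4 to N5, N5 to C8, and C8 to S3. C1 also carries two para-fluorophenyl groups, and C8 carries two hydrogens.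

The product side holds two molecules. One is dinitrogen, made up of N4 and N5 alone, each bonded to the other and to nothing else. The other is an open chain of C1, S3 and C8, with S3 in the middle. In this chain, C1 has three neighbours, S3 and the two para-fluorophenyl groups, and it bears a formal negative charge. S3 is bonded to both carbons and bears a formal positive charge. C8 is a methylene end, doubly bonded to S3. The two formal charges stand on adjacent atoms and cancel, which leaves this molecule neutral overall, as the reactant is.

Each reaction energy is taken between the separate, relaxed molecules of the two sides; the energies are electronic, in the gas phase; both levels are run on one set of geometries, from B3LYP-D3(BJ)/def2-SVP.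

From B3LYP/def2-SVP to B3LYP-D3(BJ)/def2-SVP this step's reaction energy goes from -1.8 kcal/mol to 3.5 kcal/mol: a shift of +5.3 kcal/mol; the reaction energy's sign turns between the two levels.

For this class (31 counted steps), the shift has a median of +5.2 kcal/mol, eight of ten from +3.3 kcal/mol to +6.1 kcal/mol; among those counted, this step lies inside that span.

As to a further step of the class, the class's rule gives its reaction energy at B3LYP-D3(BJ)/def2-SVP as the one at B3LYP/def2-SVP plus 5.2 kcal/mol, allowing 1.9 kcal/mol, that span's farthest reach from its median; that margin is on the change of level alone.

On this step: -1.8 kcal/mol plus 5.2 kcal/mol gives 3.4 kcal/mol; the calculation at B3LYP-D3(BJ)/def2-SVP has 3.5 kcal/mol; 0.1 kcal/mol apart, inside the margin. With the geometries unchanged, a better level, ωB97M-V/def2-TZVP, gives this step a reaction energy of +0.9 kcal/mol.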